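Look at the two structures, `[H]/N=C(\C=O)C(=C)C` and `CC(=C=N)CC=O`, with the eyes of somebody who has no computer. The forecaster thought at once of a formyl group that wanders from one end of a three-carbon unit to the other. Let me set out what the drawing itself tells you, and then follow that line of thought.

With labels the step reads `[H]/N=[C:1](\[CH:3]=O)[C:2](C)=[CH2:8]>>C[C:2]([CH2:8][CH:3]=O)=[C:1]=N`. The formyl carbon is C3. In the reactant it sits on C1, the carbon that also bears the imine nitrogen. C1-C3 breaks. C3-C8 forms, and C8 is the methylene end. C2 lies between C1 and C8 and carries the methyl group. C2-C8 drops to a single bond, and C1-C2 rises to a double bond. No hydrogen moves. The reacting atoms C1, C2, C8 and C3 form a ring of four atoms at the transition state.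

How did the reasoning go from there? The forecaster reasoned that the migrating carbon would have to be partly bonded to both C1 and C8 at once. It reasoned that such a four-centre bridging should be demanding. The forecaster thought that the pi electrons of the formyl group could steady the bridge, so that the barrier would stay below that of a plain alkyl shift. The forecaster argued that the imine nitrogen should help as well, because cumulene character would already be developing at C1. The forecaster judged the methyl group to be a spectator. For the geometry, the forecaster pictured a bridging process that looks alike from both sides. It reasoned that the transition state should therefore be central. You would then expect C3 roughly equidistant from its two partners, both partial bonds stretched beyond a single bond, and the forming bond expected to be the longer of the two.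

Now to the optimised saddle point, and the new bond opens the account. The structure has a C3-C8 distance of 1.92 Å at the transition state, against a C3-C8 distance of 1.52 Å at the product end of the path. The blind forecast of 2.18 Å for C3-C8 at the transition state was 0.26 Å too long. What about the bond that is given up? It starts with a C1-C3 distance of 1.52 Å at the reactant end of the path, and the saddle point shows a C1-C3 distance of 1.86 Å at the transition state. For this second distance, the forecast of 2.10 Å for C1-C3 was 0.24 Å too long.

How far have the two bonds come? One convention is needed here: the bond orders are of Wiberg's kind, in the IAO basis and the charges are IAO charges, at B3LYP-D3(BJ)/def2-SVP. By that measure C3-C8 stands at 51% of its change in bond order at the transition state, and C1-C3 stands at 52% of its change in bond order. Along the whole route, along the path C1-C3 and C3-C8 change together. On where the saddle point lies: the blind forecast that the transition state would be central holds: this is a central transition state.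

That leaves the height of the climb, and you need a convention for energies too: energies are given in electronic energy at ωB97M-V/def2-TZVP//B3LYP-D3(BJ)/def2-SVP in the gas phase, unless something else is named, and a barrier is counted from the minimum at the reactant end of the path. Across the three functionals, the barrier in electronic energy above the minimum at the reactant end of the path in the gas phase, always with the saddle point and the minima on both sides as optimised at B3LYP-D3(BJ)/def2-SVP, comes to 62.5 kcal/mol at B3LYP-D3(BJ)/def2-SVP, 60.9 kcal/mol at M06-2X/def2-TZVP and 62.7 kcal/mol at ωB97M-V/def2-TZVP. The blind forecast of 44.0 kcal/mol for the barrier in electronic energy above the minimum at the reactant end of the path at ωB97M-V/def2-TZVP//B3LYP-D3(BJ)/def2-SVP in the gas phase was 18.7 kcal/mol too low.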